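In `N[C:5](N)=[NH:2].C[CH:1](C)[CH3:8]>>C[C:1](C)=[CH2:8].N[CH:5](N)[NH2:2]`, two amino groups sit on C5 beside its double bond to the imine nitrogen N2, while two methyl groups and H1 sit on C1 beside its bond to C8, a methyl carbon that carries H8. A carbon-hydrogen bond forms, a hydrogen-nitrogen bond forms, two carbon-hydrogen bonds break, a carbon-carbon single bond becomes a double bond and a carbon-nitrogen double bond becomes a single bond: this pattern the step shares with the other members of its class, steps that start from two molecules, all from a public data set, all recomputed alike. The sorting looks at the changing bonds and at which of them share an atom, at nothing beyond in the molecules; the members hold up to 9 non-hydrogen atoms.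

One partner is guanidine, `[NH:2]=[C:5](N)N`, in which C5 is bonded to three nitrogen atoms and N2 carries a single hydrogen. The other is isobutane, `C[CH:1](C)[CH3:8]`, a saturated hydrocarbon in which C1 is the tertiary carbon and C8 is one of three methyl carbons. Both molecules are neutral as drawn. H8 passes from C8 to C5: the H8-C8 bond breaks and the C5-H8 bond forms. H1 passes from C1 to N2: the H1-C1 bond breaks and the N2-H1 bond forms. C1-C8 rises to a double bond, and C5-N2 drops to a single bond. At the saddle point, the reacting atoms C5, H8, C8, C1, H1 and N2 form a ring of six atoms. New in isobutene, `[CH2:8]=[C:1](C)C`, is the double bond to the methylene end C8; new in `N[CH:5](N)[NH2:2]` are the former H8 on C5 and the amino group that N2 has become by taking up H1.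

The geometries come from B3LYP-D3(BJ)/def2-SVP; the barriers, electronic energies in the gas phase, count from the separated molecules. The barrier of this step: 58.6 kcal/mol at B3LYP-D3(BJ)/def2-SVP; 69.4 kcal/mol at ωB97M-V/def2-TZVP; the move, +10.8 kcal/mol. That move has a median of +9.5 kcal/mol in its class (54 steps computed alike) and runs from +8.4 kcal/mol to +11.5 kcal/mol in eight of ten: this step lies inside that span. The barrier at ωB97M-V/def2-TZVP of a next step computed alike is estimated by its barrier at B3LYP-D3(BJ)/def2-SVP with the class's median added, give or take 2.0 kcal/mol: eight of ten or more of the counted steps lay inside. Two distances for this step: 10.8 kcal/mol between its barriers at B3LYP-D3(BJ)/def2-SVP and at ωB97M-V/def2-TZVP as they stand, 1.3 kcal/mol once the median is added (68.1 kcal/mol): the latter is within the allowance. This step is one of the 54 steps counted.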